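I start with the ring in which the bonds change, and the drawn reaction shows it: `N#C[c:4]1[cH:9][cH:2]o[cH:7]1.COC[C:1](C)=[S:5]>>COC[C@:1]1(C)[C@H:7]2O[C@H:2]([CH:9]=[C:4]2C#N)[S:5]1`. Its six atoms run C7, C4, C9, C2, S5, C1 and back to C7. As drawn, from left to right, this step is a hetero-Diels-Alder reaction of a diene with a thiocarbonyl compound. Partner A is `N#C[c:4]1[cH:9][cH:2]o[cH:7]1`, which bears C2, C4, C7 and C9, and partner B is `COC[C:1](C)=[S:5]`, which bears C1 and S5.

Now I go round the ring bond by bond. C7-C1 forms. C2-S5 forms. That makes two new bonds, and both join one partner to the other. C1-S5 drops to a single bond. C7-C4 drops to a single bond. C9-C2 drops to a single bond. C4-C9 rises to a double bond.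

Next, the groups. The cyano group stands on C4, next to C7. The ring oxygen links C2 and C7, and it stays bonded to both. C1 carries a methyl group and a methoxymethyl group.

So what does the path look like? Is there an intermediate on the way? The path runs in one stage. The transition state is endo.

How long are the new bonds at that point? The optimised structure has C7-C1 at 2.05 Å and C2-S5 at 2.50 Å at the transition state. For scale, the product has C7-C1 at 1.58 Å at the product end of the path and C2-S5 at 1.91 Å.

I want bond orders next. The charges are IAO charges and the bond orders are of Wiberg's kind, in the IAO basis, at B3LYP-D3(BJ)/def2-SVP. How far has each new bond come? C7-C1 has covered 50% of the way to its product bond order at the transition state, and C2-S5 has covered 37% of the way to its product bond order. Where does that put the transition state between the two ends? The saddle point is central.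

Now the height. The level is ωB97M-V/def2-TZVP//B3LYP-D3(BJ)/def2-SVP in the gas phase, the energies are given in free energy (low modes after Grimme, 1 M) and a barrier is counted from the separated molecules, unless something else is named. The calculation gives a barrier of 23.2 kcal/mol above the separated molecules, in free energy (low modes after Grimme, 1 M) at ωB97M-V/def2-TZVP//B3LYP-D3(BJ)/def2-SVP in the gas phase.

Which partner gives electrons on the way up? Partner A has given up 0.16 e of charge at the transition state. I check the frontier orbitals too. The gap from the HOMO of partner A to the LUMO of partner B at B3LYP-D3(BJ)/def2-SVP, 5.3 eV, is larger than the gap from the HOMO of partner B to the LUMO of partner A at B3LYP-D3(BJ)/def2-SVP, 4.8 eV.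

What does it cost to bend each partner into shape, and what comes back from their contact? The 17.0 kcal/mol of electronic energy to distort partner A, the 12.9 kcal/mol of electronic energy to distort partner B and the electronic interaction energy of -26.3 kcal/mol between them add up to the barrier of 3.6 kcal/mol in electronic energy above the separated molecules at B3LYP-D3(BJ)/def2-SVP in the gas phase.

Where does the step end? It ends with a reaction energy of 0.2 kcal/mol between the separate, relaxed molecules of the two sides, in free energy (low modes after Grimme, 1 M) at ωB97M-V/def2-TZVP//B3LYP-D3(BJ)/def2-SVP in the gas phase.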